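In `C[Si](C)(C)[C:9]1=[CH:1][CH2:3][CH2:5][CH:10]=[CH:2]1.[CH:8]#[CH:7]>>C[Si](C)(C)[c:9]1[cH:1][cH:3][cH:5][cH:10][cH:2]1.[CH2:8]=[CH2:7]`, the reacting carbons C3 and C5 are neighbouring ring methylene carbons: C3 is bonded to the alkene carbon C1 and C5 to the alkene carbon C10, and the trimethylsilyl group sits on C9, the ring carbon bonded to C1. The step drawn here, read from left to right, is a transfer of two hydrogens from a cyclohexadiene to an alkyne, drawn as one step. The six-membered ring of `C[Si](C)(C)[C:9]1=[CH:1][CH2:3][CH2:5][CH:10]=[CH:2]1` holds two double bonds, C9-C1 and C10-C2, linked through the single bond C2-C9. Each of C3 and C5 bears two hydrogens, and H3 on C3 and H5 on C5 are the two that move. The partner `[CH:8]#[CH:7]` is ethyne, with the triple bond C8-C7 and one hydrogen on each carbon. The bonds H3-C3 and C5-H5 break, while H3-C8 and H5-C7 form. In the ring, C3-C5, C3-C1, C5-C10 and C2-C9 gain double-bond character, and C9-C1 and C10-C2 lose double-bond character. The new ring is a benzene ring with the trimethylsilyl group on C9, and the other product is ethene, with the former H3 on C8, the former H5 on C7 and a double bond C8-C7. Barriers from the separated molecules, in electronic energy, in the gas phase, on geometries optimised at B3LYP-D3(BJ)/def2-SVP. From B3LYP/def2-SVP to B3LYP-D3(BJ)/def2-SVP this step's barrier goes from 27.1 kcal/mol to 22.7 kcal/mol: by -4.4 kcal/mol. Computed alike, 46 steps of its class show a median move of -5.3 kcal/mol; eight of ten of those steps lie between -6.9 kcal/mol and -4.4 kcal/mol: this step lies at the upper edge of that span. Take what B3LYP/def2-SVP gives for the barrier of a next step computed alike, add the class's median, and the result estimates the B3LYP-D3(BJ)/def2-SVP barrier within an allowance of 1.6 kcal/mol: eight of ten or more of the steps counted came within the allowance. By themselves this step's two barriers differ by 4.4 kcal/mol; the class's median added gives a sum of 21.8 kcal/mol, 0.9 kcal/mol away: within the allowance. This step does not belong to the 46 steps counted. This step's barrier is better taken from ωB97M-V/def2-TZVP, which on the same geometries gives 33.6 kcal/mol.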